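`Cc1sc(OCCCN2CCCCC2)nc1[C:1](C)=[O:6].[RuH:4]<-1<-2<-3<-4<-5<-6(<-[cH]7[c]1([cH]2[cH]5[c]3(C)[cH]47)C(C)C)[N](S(=O)(=O)C)CC[NH2:5]6`

The organic partner is a ketone: C1 carries O6, a methyl group and an aromatic ring holding sulfur and nitrogen, whose ether chain ends in a saturated nitrogen ring, and no bond ties it to the ruthenium complex. The step takes this ketone and the ruthenium hydride complex to the alcohol and the amido complex: `Cc1sc(OCCCN2CCCCC2)nc1[C:1](C)=[O:6].[RuH:4]<-1<-2<-3<-4<-5<-6(<-[cH]7[c]1([cH]2[cH]5[c]3(C)[cH]47)C(C)C)[N](S(=O)(=O)C)CC[NH2:5]6>>Cc1sc(OCCCN2CCCCC2)nc1[C@@H:1](C)[OH:6].[Ru:4]<-1<-2<-3<-4<-56([N](S(C)(=O)=O)CC[NH:5]6)<-[cH]6[c]1([cH]2[cH]3[c]5(C)[cH]46)C(C)C`. In the starting complex Ru4 holds cymene and a mesylated ethylenediamine. Ru4 also carries H4, and H5 sits on N5. The drawing shows a transfer of two hydrogens, one from ruthenium and one from nitrogen, to a carbonyl group. As the drawing has it, C1-H4 and O6-H5 form, and Ru4-H4 and N5-H5 break. Both energies and geometries were produced by OrbMol v2, a neural network potential. The aromatic ring on C1 faces the ring ligand of Ru4, and the opposite arrangement was not computed.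

The forecaster was given the drawing, the kind of step, the method and a note on the starting form, and no number. The forecaster read the step as a concerted but uneven outer-sphere transfer, with H4 passing from the metal to C1 while H5 followed from N5 to O6, and with the carbonyl never attaching to ruthenium. It reasoned that N5-H5 probably already donated a hydrogen bond to O6 in the starting minimum, leaving the ketone preorganised. It judged the electron-poor ring on C1 a good hydride acceptor and expected contact between the ring and the cymene's hydrogens to lower the saddle point further, while it took the mesyl group to make the hydride less eager and the remote chain to be a bystander. It concluded that the barrier was modest, as little charge separation was needed and the proton assisted the transfer. It expected the overall change to be slightly uphill, reasoning that the metal lost its hydride and became electron-poor despite the new carbon-hydrogen and oxygen-hydrogen bonds, with the alcohol still held by a hydrogen bond. It pictured a hydride-led saddle point, fairly early for the metal bond, with C1-H4 still long and the proton lagging behind.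

OrbMol v2 approximates ωB97M-V/def2-TZVPD; a small network taught at this level on similar steps corrected the electronic energies. The two drawn molecules form a single complex at the start and at the end. Barriers count from the starting minimum, as gas-phase electronic energy. The calculation places a saddle point 17.2 kcal/mol above the start. The start is one located arrangement of the partners, in one conformer, which need not be the lowest. The end lies 4.2 kcal/mol above the start, and the same saddle point presents a barrier that comes to 13.0 kcal/mol for the way back.

At the saddle point the hydride lies nearer to carbon than to the metal but still bridges both, and the proton is on the move. C1-H4 is 1.22 Å at the top, and Ru4-H4 reads 1.92 Å at the top. O6-H5 is 1.34 Å at the top, and N5-H5 reads 1.16 Å at the top. At the top Ru4-N5 is 2.10 Å, and O6-C1 is 1.33 Å at the top. The angle Ru4-H4-C1 is 153° at the top, and at the top the angle N5-H5-O6 comes to 166°. No bond lengths are given for the start and the end, as too few were checked. The path runs through to the alcohol, and it is less sure that no ion pair, with the hydride alone moved, lies on the way behind a saddle point of its own. The electronic energies include no zero-point energy, and a hydrogen moves in this step. The earlier and later steps of the cycle were not calculated.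

The verdicts on the forecast follow. On the barrier the forecaster said 9.0 kcal/mol, which is 8.2 kcal/mol too low. The guess for the end minus the start, 3.0 kcal/mol, was 1.2 kcal/mol too low. The guess for C1-H4 in the transition structure, 1.55 Å, turned out 0.33 Å too long. The guess of 1.73 Å for Ru4-H4 at the saddle point was 0.19 Å too short.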